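The bonds at stake are read from the reaction `CC(=O)/[CH:8]=[CH:7]/[CH2:1][SiH2:3]C>>CC(=O)[C@@H:8]([SiH2:3]C)[CH:7]=[CH2:1]`: Si3-C8 has to form and Si3-C1 has to break. The step drawn here, read from left to right, is a 1,3-silyl shift of an allylsilane. Si3 carries a methyl group and two hydrogens, and it moves from the methylene carbon C1 to C8, the alkene carbon that bears the acetyl group. In the same step C1-C7 rises to a double bond and C7-C8 drops to a single bond, so the alkene shifts along the chain. Does the old bond to silicon give way ahead of the new one, or do the two change in step? Where between reactant and product does the transition state lie? And how is charge distributed among Si3, C1 and C8 on the way there?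

The ends of the path supply the reference lengths, Si3-C1 at 1.91 Å at the reactant end of the path and Si3-C8 at 1.93 Å at the product end of the path. In the optimised saddle point, which has a single imaginary frequency of 275i cm-1, the calculation finds 2.39 Å for Si3-C8 and 2.44 Å for Si3-C1 at the transition state. In this saddle point the acetyl carbonyl group is s-cis to the reacting C7-C8 double bond. To say how far each bond has come, note that by bond order is meant the Wiberg bond order in the IAO basis, by charge the IAO charge, at B3LYP-D3(BJ)/def2-SVP. Si3-C8 stands at 25% of its change in bond order at the transition state, while Si3-C1 stands at 78% of its change in bond order. Along the path Si3-C1 changes before Si3-C8, and the path runs in one stage. On average the two forming and breaking bonds stand at 52% of their change in bond order at the transition state, and the transition state is central. The two carbon-carbon bonds of the chain stand at a C1-C7 bond order of 1.40 at the transition state and a C7-C8 bond order of 1.20.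

As for the charges, the migrating atom Si3 carries 0.81 e on Si3 at the reactant end of the path and 0.90 e on Si3 at the transition state. The departing carbon C1 has -0.51 e on C1 at the reactant end of the path and -0.37 e on C1 at the transition state. The receiving carbon C8 has -0.23 e on C8 at the reactant end of the path and -0.34 e on C8 at the transition state.

The remaining questions concern energy: how high is the climb, and where does the step end? Here barriers are counted from the reactant at its lowest located minimum; unless something else is named they are given in free energy (low modes after Grimme, 1 M), in the gas phase, at ωB97M-V/def2-TZVP//B3LYP-D3(BJ)/def2-SVP. The calculation gives a barrier in free energy (low modes after Grimme, 1 M) above the reactant at its lowest located minimum at ωB97M-V/def2-TZVP//B3LYP-D3(BJ)/def2-SVP in the gas phase that comes to 40.9 kcal/mol. The step closes with a reaction energy of 2.1 kcal/mol in free energy (low modes after Grimme, 1 M) between the separate, relaxed molecules of the two sides at ωB97M-V/def2-TZVP//B3LYP-D3(BJ)/def2-SVP in the gas phase.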